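The forecaster could see the drawn structures and the two bonds marked as changing, and it could see no energy and no distance. The step as drawn is `Cc1c2c(sc(C(=O)NC3CN(C3)c3ccn[c:6]([Cl:2])c3)c2N)nnc1C.C[S-:3]>>Nc1c2c(sc1C(=O)NC1CN(c3c[c:6]([S:3]C)ncc3)C1)nnc(c2C)C.[Cl-:2]`. As drawn, the step is an attack by an anion on a halogen-bearing aromatic carbon. In the substrate, C6 is a carbon of the pyridine ring, joined to the ring nitrogen and to Cl2. The methanethiolate brings the anionic sulfur S3. In the product, C6 bears S3 with its methyl group, and chloride stands apart as an anion. C6-S3 forms and C6-Cl2 breaks.

The forecaster reasoned that the ring nitrogen could take up negative charge as the sulfur added. The forecaster thought that the azetidine nitrogen would push electron density into the pyridine and oppose that charge. The forecaster concluded that the ring was deactivated. It judged methanethiolate a soft anion and only a moderate nucleophile. It thought chloride a reasonable leaving group. The forecaster pictured a transition state with the sulfur substantially bonded and the carbon-chlorine bond clearly stretched. It reasoned that the anion would have to give up favourable contacts with nearby hydrogens and spread its charge into an electron-rich ring; that cost should fix the height of the barrier. The forecaster reasoned that a deactivated ring would call for a fairly central transition state, so that the sulfur would come quite close before chloride left.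

Now the energies. A neural network potential named OrbMol v2 supplied both geometries and energies. Throughout, barriers count from the complex of both partners, as gas-phase electronic energy. The calculation arrives at a 21.5 kcal/mol barrier. The blind guess of 22.0 kcal/mol for the barrier ended up 0.5 kcal/mol too high. The product side comes with a reaction energy of -42.2 kcal/mol, from start to end of the path, the products lying together as one complex. The start is one located arrangement of the partners, in one conformer, which need not be the lowest.

The geometry comes next. GFN2-xTB supplied charges and Wiberg bond orders. The two changing bonds carry a bond order of 0.30 for C6-S3 at the saddle point and a bond order of 0.90 for C6-Cl2. For the bond that breaks, the reactant has C6-Cl2 at 1.75 Å in the path's first minimum, and the saddle point has C6-Cl2 measuring 1.80 Å at the saddle. The forecast of 2.05 Å for C6-Cl2 was 0.25 Å too long. For the bond that forms, the product has C6-S3 at 1.77 Å at the path's end, and the saddle point has a C6-S3 separation of 2.41 Å in the transition state. The guess of 2.20 Å for C6-S3 came out 0.21 Å too short. The potential approximates ωB97M-V/def2-TZVPD. The energy of the saddle point was lowered by three tenths of a kcal/mol, a shift fitted to DFT on steps of this kind.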